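`CC[CH:2]=[N+:8]=[N-:3].CS[CH:6]=[CH2:1]`

Five atoms make up the ring in which the bonds change at the transition state: C2, N8, N3, C1 and C6, read round in that order. The reaction as drawn: `CC[CH:2]=[N+:8]=[N-:3].CS[CH:6]=[CH2:1]>>CC[C@@H:2]1[N:8]=[N:3][CH2:1][C@@H:6]1SC`.

Take the left-hand molecule. It is a diazoalkane, a chain of three atoms: C2, N8, N3. C2 carries one hydrogen and the ethyl group. N8, in the middle, carries the formal plus charge, and N3, at the end, carries the formal minus charge. C2-N8 and N8-N3 are both drawn as double bonds.

Now the right-hand molecule. C6 and C1 are joined by a double bond. C6 carries one hydrogen and the methylthio group, attached through sulfur. C1 is the methylene end, with two hydrogens.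

What has to happen? Each end of the three-atom chain needs a new partner, and the two carbons of the double bond supply them. Reading the labels to the right of the arrow, C2 is bonded to C6 and N3 is bonded to C1. So C2-C6 forms and N3-C1 forms in the same step, and a five-membered ring closes.

Note the orientation as drawn: the sulfur-bearing carbon C6 is the one bonded to C2, so the methylthio group and the ethyl group stand on neighbouring ring carbons. C1 lies between C6 and N3. The bond between C6 and C1 is drawn single in the product, and so is the one between C2 and N8. The formal charges are gone, and N8 and N3 are neutral ring nitrogens joined by a double bond. C2 and C6 each carry four different groups in the product, and the drawing fixes both as stereocentres.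

How high is the climb to this ring closure?

Energies are electronic, at B3LYP-D3(BJ)/def2-SVP; the barrier is counted from the complex of the two partners; each number in a solvent rests on single points at the gas-phase geometries and is set against the gas phase; 0.5 kcal/mol or less counts as about the same. For the step as drawn, the calculation gives a barrier of 19.0 kcal/mol in the gas phase. In the conductor-like model acetonitrile lowers the barrier by 0.6 kcal/mol and toluene lowers it by 0.3 kcal/mol: the second counts as about the same as in the gas phase. In SMD acetonitrile lowers the barrier by 0.6 kcal/mol and toluene lowers it by 0.2 kcal/mol: the second counts as about the same as in the gas phase. The conductor-like model and SMD lie within 0.5 kcal/mol of each other in the barrier, for each solvent. Charges are IAO charges. The labelled atoms are the five ring atoms as drawn: C2, which bears the ethyl group, then N8 and N3, then C1, the methylene end, and C6, which bears the methylthio group; at them C2-C6 forms, N3-C1 forms, C2-N8 drops to a single bond and C6-C1 drops to a single bond. Signs aside, the labelled atoms bear 0.28 e less charge at the transition state than at the reactant end of the path. In every 100 steps computed alike whose labelled atoms bear over 0.10 e less charge, signs aside, at the transition state, acetonitrile in the conductor-like model lowers the barrier in 31, raises it in 31 and leaves it about the same in 38: this step belongs to the 31 with the lower barrier; in SMD acetonitrile lowers this step's barrier.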